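The step is `[Au+:4]<-1(<-[P:2](C(C)(C)C)(C)C(C)(C)C)<-[C:5](#[C:1]1c1c(ccc(-c2n(c3ccccc3c(n2)=O)C(C)C)c1)[NH2:3])C>>[Au:4]([C:1]1=[C:5](C)[NH2+:3]c2ccc(-c3nc(c4c(cccc4)n3C(C)C)=O)cc21)<-[P:2](C)(C(C)(C)C)C(C)(C)C`. Start at the far end of the first structure: an isopropyl group sits on a nitrogen of a six-membered ring, which also holds another nitrogen and a carbonyl group and is fused to a benzene ring. This ring system is joined to a second benzene ring, and the amino nitrogen N3 lies para to that join. Ortho to N3, the same ring carries C1, which is triply bonded to C5, and C5 bears a methyl group. The walk ends at Au4, which is bonded to P2 and held by C1 and C5. An arrow shows a ligand atom that lends electrons to the metal, and neighbouring carbons with arrows are held side-on as one unit. The origin of structures and energies is the neural network potential OrbMol v2. The ligands on Au4 at the start include di-tert-butylmethylphosphine. What happens here is the attack of an ortho heteroatom on an aryl alkyne bound to gold. In the drawing C5-N3 forms, and Au4-C5 breaks. The second structure contains a five-membered ring made of N3, C5, C1 and the benzene carbons that carry N3 and C1, with Au4 on C1 and a positive charge on N3. This is one step of the cycle, from a complex taken as already formed. The system carries one positive charge in all, and the counterion was left out. The drawing leaves the shape of the path open. How far along is the new bond at the top, and how far has Au4 left C5? C5-N3 runs from 2.28 Å at the top to 1.53 Å at the finish. At the outset Au4-C5 is 2.30 Å, at the top 2.87 Å, at the finish 3.16 Å. Does Au4 settle on C1? Au4-C1 runs from 2.31 Å at the outset to 2.11 Å at the top and to 2.07 Å at the finish. At the top the angle Au4-C1-C5 comes to 114°; it is 74° at the outset and 135° at the finish. What becomes of the triple bond between C1 and C5? At the top C1-C5 is 1.26 Å; it is 1.22 Å at the outset and 1.33 Å at the finish. Does P2 hold its place on the metal? At the outset Au4-P2 is 2.31 Å, at the top 2.31 Å, at the finish 2.32 Å. The angle P2-Au4-C1 is 168° both at the top and at the finish. What does the step cost, and where does it finish? OrbMol v2 imitates ωB97M-V/def2-TZVPD; a small network taught at this level on like steps corrected the electronic energies. The electronic energies hold no zero-point energy. Numbers mean gas-phase electronic energy, measured from the first minimum, where nothing else is named. The path runs through a saddle point 17.0 kcal/mol above the start in electronic energy and requires 18.1 kcal/mol as the free energy of activation at 298 K and one atmosphere (Grimme's treatment of low modes). A single initial conformer underlies the barrier. End minus start comes to 0.2 kcal/mol in electronic energy, and the two count as level. The thermal terms were taken from the potential without the correction. In free energy at 298 K, the end minus the start is 4.9 kcal/mol.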